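Notes to self on the methanol plus nitroso-amide step. What the forecaster could see: the two drawn reactants, the drawn product, the list of bonds that change, and which quantities were asked for. What it could not see: any energy, any length, any bond order from the calculation.

The reaction as drawn is `C[OH:5].N[C:2](=[O:8])[N:4]=[O:1]>>C[O:5][N:4]1[O:1][C:2]1(N)[OH:8]`. To fix the names, partner A is `N[C:2](=[O:8])[N:4]=[O:1]`, which bears O1, C2, N4 and O8, and partner B is `C[OH:5]`, which bears O5 and H5. Reading the drawing: O5-N4 forms, C2-O1 forms, H5-O8 forms, and O5-H5 breaks. In the product N4, O1 and C2 make a ring of three atoms, N4 carries the methoxy group, and C2 carries an amino group and a hydroxyl group. In the saddle point the reacting atoms form a ring of six.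

Now the forecast, in short. The forecaster reasoned that the alcohol part of the step would be the easy part, with the nitroso nitrogen taking the oxygen and the carbonyl oxygen taking the proton through a cyclic arrangement. It expected the cost to lie in the ring closure, since the carbonyl carbon would have to give up its double bond and pyramidalise while bonding to the nitroso oxygen in a three-membered ring. The forecaster thought that the amino group on that carbon would help only slightly and that the methoxy group on nitrogen would add nothing. The forecaster judged that the product should lie above the reactants, so the saddle point should look like the product. From this it expected a late transition state, a ring-closing contact already on its way to a bond, and a proton sitting close to its new oxygen at a distance somewhat stretched from a normal hydroxyl bond. The barrier, it guessed, should be high.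

On to the optimised saddle point, geometry before energy. It carries a single imaginary frequency of 464i cm-1, and O5-H5 makes up 43% of the stretching of the four forming and breaking bonds in the imaginary mode. For the ring-closing bond the structure has C2-O1 measuring 1.86 Å at the transition state, against C2-O1 measuring 1.39 Å at the product end of the path. On that distance: the blind forecast of 1.90 Å for C2-O1 at the transition state was 0.04 Å too long, which counts as a hit. The proton comes next. The calculation finds H5-O8 measuring 1.04 Å, and H5-O8 at the transition state, 1.04 Å, is shorter than O5-H5, 1.52 Å. The blind forecast of 1.15 Å for H5-O8 at the transition state was 0.11 Å too long, which counts as a hit. The remaining heavy-atom contact shows O5-N4 measuring 1.69 Å.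

How far has each bond come? A convention to note down: bond orders are Wiberg bond orders in the IAO basis and charges are IAO charges, at B3LYP-D3(BJ)/def2-SVP. For the proton, H5-O8 has covered 78% of the way to its product bond order at the transition state, and O5-H5 has covered 78% of the way to its product bond order. For the attack on nitrogen, O5-N4 has covered 62% of the way to its product bond order. For the ring closure, C2-O1 has covered 32% of the way to its product bond order. The two bonds that go down in order show an N4-O1 bond order of 1.28 and a C2-O8 bond order of 1.28. Over the set, on average the four forming and breaking bonds stand at 62% of their change in bond order. Where the saddle point sits on the path: the blind forecast that the transition state would be late holds: the saddle point is late. As for the sequence, along the path O5-N4 changes before C2-O1, and along the path H5-O8 and O5-H5 change together. Also worth keeping: the path has a single stage.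

Charge flow at the saddle point: partner B has given up 0.16 e of charge at the transition state. On the orbital side, the gap from the HOMO of partner A to the LUMO of partner B at B3LYP-D3(BJ)/def2-SVP, 8.0 eV, is larger than the gap from the HOMO of partner B to the LUMO of partner A at B3LYP-D3(BJ)/def2-SVP, 3.7 eV.

Finally the energies. Convention for these notes: energies are given in electronic energy at M06-2X/def2-TZVP//B3LYP-D3(BJ)/def2-SVP in the gas phase, unless something else is named, and a barrier is counted from the separated molecules. Splitting the climb into its parts, the 36.9 kcal/mol of electronic energy to distort partner A, the 66.4 kcal/mol of electronic energy to distort partner B and the electronic interaction energy of -70.4 kcal/mol between them add up to the barrier of 32.9 kcal/mol in electronic energy above the separated molecules at B3LYP-D3(BJ)/def2-SVP in the gas phase. Between the two partners, the electronic distortion energy of partner B at B3LYP-D3(BJ)/def2-SVP in the gas phase, 66.4 kcal/mol, is larger than that of partner A, 36.9 kcal/mol. A second functional on the same geometries yields a barrier in electronic energy above the separated molecules at ωB97M-V/def2-TZVP//B3LYP-D3(BJ)/def2-SVP in the gas phase that comes to 38.8 kcal/mol. The number to remember for this step is a barrier in electronic energy above the separated molecules at M06-2X/def2-TZVP//B3LYP-D3(BJ)/def2-SVP in the gas phase that comes to 41.6 kcal/mol. Set against it, the blind forecast of 45.0 kcal/mol for the barrier in electronic energy above the separated molecules at M06-2X/def2-TZVP//B3LYP-D3(BJ)/def2-SVP in the gas phase was 3.4 kcal/mol too high.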